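In `O=[C:2]1[CH2:1][CH2:6][O:3]1>>O=[C:2]=[CH2:1].[CH2:6]=[O:3]` no bond joins atoms that were apart; the two that have to break are C1-C6 and O3-C2. As drawn, from left to right, this step is a [2+2] cycloreversion of a beta-lactone to a ketene and a carbonyl compound. The reactant is a four-membered ring in which C2 and C6 are each bonded to both C1 and O3. C2 is the carbonyl carbon, bearing a double-bonded oxygen outside the ring, and O3 is the ring oxygen of the lactone. C1 and C6 are methylene carbons, each with two hydrogens, and the ring has no further substituent. C1-C2 rises to a double bond, giving ketene, in which C2 carries two double bonds. C6-O3 rises to a double bond, giving formaldehyde. Barriers are heights above the reactant at its lowest located minimum; the barriers told here are electronic energies, all at B3LYP-D3(BJ)/def2-SVP; no structure was relaxed in a solvent model: each such model acts on the gas-phase geometries as they are. This step's barrier is 58.6 kcal/mol in a conductor-like polarizable continuum model of acetonitrile and 59.5 kcal/mol in the SMD (solvation model based on density) continuum model of acetonitrile: a change of +0.9 kcal/mol. With 167 steps of this class counted, the same change of model shifts the barrier by +0.5 kcal/mol in the median, and by +0.3 kcal/mol to +0.8 kcal/mol in eight of ten; this step belongs to those counted and lies above that span. Turning to a further step of this class, the barrier in the SMD model of acetonitrile is estimated as the one in the conductor-like model of acetonitrile plus 0.5 kcal/mol, in most cases within 0.3 kcal/mol, the span's greatest distance from the median; the margin tells how well the one model's barrier can stand in for the other's, nothing on either model's accuracy; at 0.3 kcal/mol the margin is over half of the median's 0.5 kcal/mol: the rule says which way the barrier shifts rather than how far. On the present step 58.6 kcal/mol plus 0.5 kcal/mol comes out at 59.1 kcal/mol, while the SMD model of acetonitrile gives 59.5 kcal/mol; the two lie 0.4 kcal/mol apart, outside the margin; the barrier in the conductor-like model of acetonitrile, left as it is, lies 0.9 kcal/mol from the value computed in the SMD model of acetonitrile.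

How often such an estimate holds was counted on some computed cases of the class; for further cases it may hold less often.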